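Student: In `C[C:2]1=[C:9](c2cccc(C#N)c2)[CH2:8]S[CH2:4]1>>C[c:2]1[c:9](-c2cccc(C#N)c2)[cH:8]s[cH:4]1.[H][H]`, how far does the barrier depend on the level of theory?

Tutor: Begin with the bonds. H8-H4 has to form, and H8-C8 and C4-H4 have to break. C4 and C8 are the two ring carbons bound to the sulfur, and each is a methylene group in the reactant `C[C:2]1=[C:9](c2cccc(C#N)c2)[CH2:8]S[CH2:4]1`, so one hydrogen leaves from each side of the sulfur. C2 carries the methyl group and C9 the cyanophenyl group. The ring must also reorganise its double bonds: C9-C2 drops to a single bond, and C8-C9 and C2-C4 each rise to a double bond, which gives the ring of `Cc1cscc1-c1cccc(C#N)c1`, with `[H][H]` as the second product. The step drawn here, read from left to right, is a loss of dihydrogen from a five-membered ring (a 1,4-elimination across the ring).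

The saddle point and the minima on both sides were optimised at B3LYP-D3(BJ)/def2-SVP, and B3LYP/def2-SVP and ωB97X-D/def2-SVP are single points on those geometries. So three questions are open. What does going to each of the other two levels do to the barrier? How high is the barrier at each level? And what reaction energy goes with each? Unless something else is named, barriers are counted from the reactant at its lowest located minimum and given in electronic energy, in the gas phase, at B3LYP-D3(BJ)/def2-SVP.

Start from the shifts. At B3LYP-D3(BJ)/def2-SVP, in electronic energy, the D3(BJ) dispersion term lowers the barrier, counted from the reactant at its lowest located minimum, by 2.4 kcal/mol. Next comes the second shift. Set against B3LYP-D3(BJ)/def2-SVP, ωB97X-D/def2-SVP//B3LYP-D3(BJ)/def2-SVP raises the barrier, counted from the reactant at its lowest located minimum, by 5.5 kcal/mol; both barriers are in electronic energy in the gas phase.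

Then the barriers, in the same order, with the geometry's own level at the head. The step has a barrier of 59.3 kcal/mol at B3LYP-D3(BJ)/def2-SVP in the gas phase, in electronic energy, above the reactant at its lowest located minimum. Next stands a barrier of 61.7 kcal/mol at B3LYP/def2-SVP//B3LYP-D3(BJ)/def2-SVP in the gas phase, in electronic energy, above the reactant at its lowest located minimum. Then comes a barrier of 64.8 kcal/mol at ωB97X-D/def2-SVP//B3LYP-D3(BJ)/def2-SVP in the gas phase, in electronic energy, above the reactant at its lowest located minimum.

Now the reaction energies, in that order again. The loss of dihydrogen from `CC1=C(c2cccc(C#N)c2)CSC1` comes with a reaction energy of 16.0 kcal/mol at B3LYP-D3(BJ)/def2-SVP in the gas phase, in electronic energy, between the separate, relaxed molecules of the two sides. Next stands a reaction energy of 14.4 kcal/mol at B3LYP/def2-SVP//B3LYP-D3(BJ)/def2-SVP in the gas phase, in electronic energy, between the separate, relaxed molecules of the two sides, and then a reaction energy of 19.6 kcal/mol at ωB97X-D/def2-SVP//B3LYP-D3(BJ)/def2-SVP in the gas phase, in electronic energy, between the separate, relaxed molecules of the two sides.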